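Let us start with the left-hand side and read what sits on each reacting atom. Here is the first partner, `[CH:8]#[N+:7][CH2-:1]`. You see a chain of three heavy atoms: C8 carries one hydrogen, N7 in the middle carries the formal positive charge, and C1 is a methylene end with the formal negative charge. What sits on C1? Two hydrogens and N7, nothing else. Now the second partner, `C[C:2]#[C:5]C(F)F`. C2 and C5 are joined by a triple bond; C2 bears a methyl group and C5 bears a difluoromethyl group, so the two alkyne carbons carry different groups. Next door to C5, then, stand two fluorine atoms on one carbon. The whole step as drawn is `[CH:8]#[N+:7][CH2-:1].C[C:2]#[C:5]C(F)F>>C[C:2]1=[C:5](C(F)F)[CH2:1][N:7]=[CH:8]1`. As drawn, from left to right, this step is a 1,3-dipolar cycloaddition of a nitrile ylide to an alkyne.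

Compare the two sides of the arrow. The product `C[C:2]1=[C:5](C(F)F)[CH2:1][N:7]=[CH:8]1` holds a five-membered ring. C8-C2 forms and C1-C5 forms, and these are the two new bonds of the step. C2-C5 and N7-C8 are each drawn triple on the left and double on the right. The methyl group stays on C2 and the difluoromethyl group stays on C5, as the labels let you check. So C8 ends up bonded to the methyl-bearing C2, and C1 ends up bonded to C5 with its difluoromethyl group.

What can you not read off the drawing? The energies and the distances along the way, and for those you need the calculation. What follows is electronic energy at B3LYP-D3(BJ)/def2-SVP in the gas phase wherever nothing else is named, with each barrier counted from the complex of the two partners. The bond orders are of Wiberg's kind, in the IAO basis. Keep those two conventions in mind as you walk along. The path runs in one stage.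

To begin the walk, look at the atom pairs C8 with C2 and C1 with C5, where the new bonds have to close. Once 24% of the stretch of the path in which the bonds change lies behind, the electronic energy at B3LYP-D3(BJ)/def2-SVP in the gas phase has come to 10.7 kcal/mol above the complex of the two partners; C8-C2 measures 2.49 Å (bond order 0.18), C1-C5 measures 2.53 Å (0.15).

Where does the transition state lie? 27% of the stretch of the path in which the bonds change lies before the transition state. How high does it stand? The calculation gives a barrier in electronic energy above the complex of the two partners at B3LYP-D3(BJ)/def2-SVP in the gas phase that comes to 10.9 kcal/mol. Beside it stands a barrier in electronic energy above the complex of the two partners at ωB97M-V/def2-TZVP//B3LYP-D3(BJ)/def2-SVP in the gas phase that comes to 11.4 kcal/mol. Does that place it early or late? Early or late is judged here by the bond orders: on average the two forming bonds have come 19% of their way at the transition state (early under 40%, late over 60%), which makes it early; the place on the way, in per cent of the stretch, is a second measure.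

Now take C8-C2 and C1-C5 once more, toward the product side of the stretch. Once 98% of the stretch of the path in which the bonds change lies behind, the electronic energy at B3LYP-D3(BJ)/def2-SVP in the gas phase has come to 67.3 kcal/mol below the complex of the two partners; C8-C2 measures 1.57 Å (bond order 1.02), C1-C5 measures 1.66 Å (0.94). At 98% of that stretch the path is not yet at its end: the energy there lies 19.7 kcal/mol above the minimum at the product end of the path. The calculation assigns the step a reaction energy of -87.0 kcal/mol in electronic energy between the minima at the two ends of the path at B3LYP-D3(BJ)/def2-SVP in the gas phase.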